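`CO[C:6]1=[C:3](C2OCCO2)[C@H:4]2CC[C@@H:5]1[C:2]2=[O:1]`

The bonds at issue are C4-C2 and C5-C2, in the reaction `CO[C:6]1=[C:3](C2OCCO2)[C@H:4]2CC[C@@H:5]1[C:2]2=[O:1]>>CO[C:6]1=[CH:5]CC[CH:4]=[C:3]1C1OCCO1.[C-:2]#[O+:1]`. C2 is the carbonyl carbon, and these two bonds are all that holds it in the bridge between C4 and C5. Both break in the same step. Neither C4 nor C5 takes a new partner. The bonds of the ring change in their place: C4-C3 rises to a double bond, C6-C5 rises to a double bond, and C3-C6 drops to a single bond. C2 keeps O1, and C2-O1 rises from the double bond of the ketone to the triple bond of carbon monoxide. The remaining carbocycle is a six-membered ring carrying two double bonds. The methoxy group stays on C6 and the dioxolane ring stays on C3.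

The step drawn here, read from left to right, is a cheletropic loss of carbon monoxide from a cyclic ketone to a diene.

How high is the saddle point between these two ends? What number does each level of theory give on the same structures? And where, in energy, does the step end?

Throughout, barriers are counted from the reactant at its lowest located minimum; unless something else is named they are given in electronic energy, in the gas phase, at ωB97M-V/def2-TZVP//B3LYP-D3(BJ)/def2-SVP. The saddle point for this loss of carbon monoxide has a 38.3 kcal/mol barrier in electronic energy above the reactant at its lowest located minimum at ωB97M-V/def2-TZVP//B3LYP-D3(BJ)/def2-SVP in the gas phase.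

That figure is one of several quotations of the same saddle point. The geometries stay in place for what comes next, and only the energy evaluation on them is exchanged. On the geometries optimised at B3LYP-D3(BJ)/def2-SVP, the saddle point's and those of the minima on both sides, the barrier in electronic energy above the reactant at its lowest located minimum in the gas phase comes to 34.9 kcal/mol at B3LYP-D3(BJ)/def2-SVP, 32.1 kcal/mol at B3LYP-D3(BJ)/def2-TZVP, 35.9 kcal/mol at M06-2X/6-31G(d), 42.6 kcal/mol at ωB97X-D/def2-SVP and 38.3 kcal/mol at ωB97M-V/def2-TZVP. One shift stays within a single functional: going from B3LYP-D3(BJ)/def2-SVP to B3LYP-D3(BJ)/def2-TZVP//B3LYP-D3(BJ)/def2-SVP, in electronic energy in the gas phase, lowers the barrier, counted from the reactant at its lowest located minimum, by 2.8 kcal/mol. Another changes the functional: going from B3LYP-D3(BJ)/def2-SVP to ωB97X-D/def2-SVP//B3LYP-D3(BJ)/def2-SVP, in electronic energy in the gas phase, raises the barrier, counted from the reactant at its lowest located minimum, by 7.7 kcal/mol.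

The step leads to the diene `COC1=CCCC=C1C1OCCO1` and carbon monoxide `[C-]#[O+]`, and the last question is how its two ends compare. The step has a reaction energy in electronic energy between the minima at the two ends of the path at B3LYP-D3(BJ)/def2-SVP in the gas phase that comes to 6.2 kcal/mol. It has a reaction energy in electronic energy between the minima at the two ends of the path at ωB97M-V/def2-TZVP//B3LYP-D3(BJ)/def2-SVP in the gas phase that comes to 4.1 kcal/mol.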